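Look at the drawing: `c1c[n:3]([CH3:6])[n:5]n1>>c1c[n:3][n:5]([CH3:6])n1`. You have a methyl group, C6, on the ring nitrogen N3, and right next to N3 stands N5, which carries no group at all. What changes in this step is this: a carbon-nitrogen bond forms and a carbon-nitrogen bond breaks; the class of this step holds steps that start from one molecule, taken from two public data sets and computed anew, that share one pattern of such changes with it. In the steps of one class the same bonds change and the same ones share an atom; the members have at most 9 non-hydrogen atoms. What is the reactant? It is a triazole: a five-membered ring of two carbon atoms and three nitrogen atoms, with the three nitrogens bonded in a row. Where in that row does each reacting atom stand? N3 stands at one end, bonded to a ring carbon that carries one hydrogen. N5 stands in the middle, with the third, unlabelled nitrogen on its other side. And the carbon that changes partners? C6 carries three hydrogens, and its fourth bond goes to N3. Which bonds change, then? C6-N3 breaks and C6-N5 forms. Both bonds belong to C6, and the two nitrogens involved, N3 and N5, are bonded to each other. What is new in the product? The new bond is C6-N5: the methyl group now stands on the middle nitrogen of the row, and N3 bears no group. The product is an isomer of the reactant, a triazole again.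

One level throughout, B3LYP-D3(BJ)/def2-SVP, geometries and harmonic frequencies included; 298.15 K, an ideal gas at 1 atm; in this class one molecule passes through the saddle point; each barrier is taken from the minimum at the reactant end of the path. Three terms lead from the electronic barrier to the free energy of activation: zero-point energy, thermal enthalpy, and minus the temperature times the entropy, each as a change. The electronic barrier of this step, 67.7 kcal/mol, becomes 66.4 kcal/mol in free energy: the correction amounts to -1.3 kcal/mol. -1.8 kcal/mol is the median correction over 49 of the class's steps, and -3.2 kcal/mol to -1.0 kcal/mol holds four in five of them; the step told here lies inside that range. On a further step of the class take 1.8 kcal/mol off the electronic barrier and keep a margin of 1.4 kcal/mol: that held in at least four of five counted steps. 67.7 kcal/mol less 1.8 kcal/mol leaves 65.9 kcal/mol; computed: 66.4 kcal/mol; the gap, 0.5 kcal/mol, lies inside the margin.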